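Start with what is on the page. The phenyl case is drawn as `CC(C)(C)[S@@:6](=[O:9])[S:3][CH2:2]c1ccccc1>>CC(C)(C)[S:6][OH:9].c1ccc([CH:2]=[S:3])cc1`. A tert-butyl group sits on S6, and S6 carries O9 and is bonded to S3. S3 is bonded to C2, and C2 bears H2 and the phenyl ring. The propyl case is drawn as `CCC[CH2:2][S:3][S@:6](C(C)(C)C)=[O:9]>>CCC[CH:2]=[S:3].CC(C)(C)[S:6][OH:9]`, with a propyl chain on C2 in place of the ring. Nothing else differs apart from the configuration drawn at S6, which does not affect the energies, and the tert-butyl side is common to both. The varied group therefore sits directly on a reacting atom. In this step H2-O9 forms, H2-C2 and S3-S6 break, C2-S3 gains double-bond character, and S6-O9 drops to a single bond. Each reaction gives two molecules, in the phenyl case `S=Cc1ccccc1` and `CC(C)(C)SO`.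

From these structures one would expect the group on C2 to matter. The forecaster reasoned that a phenyl ring would make H2 easier to remove by spreading charge at C2. It also reasoned that the new double bond at C2 would be conjugated with the ring. To the forecaster, a propyl chain would give only weak help and no such conjugation. The forecaster concluded that the phenyl member would have the lower barrier, and it guessed a figure for the gap.

Unless something else is named, an energy here is an electronic energy at ωB97M-V/def2-TZVP on geometries from B3LYP-D3(BJ)/def2-SVP in the gas phase and a barrier is counted from the reactant at its lowest located minimum. On the order of the two barriers, the blind forecast that the phenyl member would have the lower barrier holds: the barrier in electronic energy above the reactant at its lowest located minimum at ωB97M-V/def2-TZVP//B3LYP-D3(BJ)/def2-SVP in the gas phase for the phenyl member, 24.9 kcal/mol, is lower than that for the propyl member, 27.8 kcal/mol. The blind forecast of 3.0 kcal/mol for the gap by which the phenyl member would lie below the other, both barriers taken in electronic energy above the reactant at its lowest located minimum at ωB97M-V/def2-TZVP//B3LYP-D3(BJ)/def2-SVP in the gas phase, came out 0.1 kcal/mol too large, which counts as a hit. Read from one member to the other, the barrier in electronic energy above the reactant at its lowest located minimum at ωB97M-V/def2-TZVP//B3LYP-D3(BJ)/def2-SVP in the gas phase of the phenyl member lies 2.9 kcal/mol below that of the propyl member.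

Now for the transition state of each member, where the reacting atoms form a ring of five atoms. Bond orders are Wiberg bond orders in the IAO basis, at B3LYP-D3(BJ)/def2-SVP. The place to begin is the carbon that carries the varied group. There the phenyl member has H2-C2 at 1.37 Å at the transition state of the phenyl member, and the propyl member has H2-C2 at 1.40 Å at the transition state of the propyl member. At the oxygen end of the same hydrogen transfer, the phenyl member has H2-O9 at 1.23 Å at the transition state of the phenyl member, and the propyl member has H2-O9 at 1.20 Å at the transition state of the propyl member. Comparing the two ends of that transfer, at the transition state of the phenyl member, H2-C2 and H2-O9 are about equally far along, and at the transition state of the propyl member, H2-C2 and H2-O9 are about equally far along.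

That leaves the sulfur-sulfur bond, where S3-S6 at the transition state of the phenyl member, 2.55 Å, is shorter than that bond at the transition state of the propyl member, 2.60 Å. Taking the three forming and breaking bonds as a set, the two members are about the same in the mean share of their change in bond order that the three forming and breaking bonds have made and the synchronicity, all at the transition state. As for the position along the path, the transition state is central in both members.

Next is where the step ends: the reaction energy in electronic energy between the separate, relaxed molecules of the two sides at ωB97M-V/def2-TZVP//B3LYP-D3(BJ)/def2-SVP in the gas phase for the propyl member, 21.3 kcal/mol, is higher than that for the phenyl member, 18.1 kcal/mol. The method behind the geometries has its own pair of barriers, and the barrier in electronic energy above the reactant at its lowest located minimum at B3LYP-D3(BJ)/def2-SVP in the gas phase for the propyl member, 17.2 kcal/mol, is higher than that for the phenyl member, 14.8 kcal/mol.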